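The bonds of this step change in a ring of five atoms at the saddle point, and to see which atoms those are, you need the reaction as drawn: `C/[N:1]=[N+:5](\C)[N-:6]C1CC1.C1C[CH:8]=[CH:9]O1>>C[N:1]1[N:5](C)[N:6](C2CC2)[C@@H:8]2CCO[C@H:9]12`.

Start with the left-hand molecule. What do you see? A chain of three nitrogens. N1 carries a methyl group and is double-bonded to N5. N5 carries another methyl group and a formal positive charge, and N6 carries a cyclopropyl group and a formal negative charge. Now the right-hand molecule. It is a five-membered ring with one oxygen in it, and its one double bond joins C8 and C9. C9 is bonded to the ring oxygen, and C8 is bonded to a methylene carbon.

Which atoms meet? Look at the product: N1 is bonded to C9, the carbon that bears the oxygen, and N6 is bonded to C8. So the two ends of the nitrogen chain attach to the two ends of the double bond. Three of the reacting atoms come from the left-hand molecule and two from the right-hand one. N1-C9 forms, and N6-C8 forms in the same step. N1-N5 drops to a single bond, and C9-C8 drops to a single bond. The product carries no formal charges, and it consists of two rings that share the bond between C8 and C9. What stays as drawn? The methyl groups on N1 and N5, the cyclopropyl group on N6, the ring oxygen and the two methylene carbons all keep their bonds. The transition state of this step is exo.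

How high is the pass between the two molecules and this product?

No structure was relaxed in a solvent: each number there rests on single points at the gas-phase geometries and is set against the gas phase; energies are electronic, at B3LYP-D3(BJ)/def2-SVP, the barrier counted from the complex of the two partners; 0.5 kcal/mol or less counts as about the same. For this step the calculation finds a barrier of 22.3 kcal/mol in the gas phase. With the conductor-like model, acetonitrile raises the barrier by 0.5 kcal/mol; toluene raises it by 0.4 kcal/mol: both count as about the same as in the gas phase. With SMD, acetonitrile raises the barrier by 0.5 kcal/mol; toluene raises it by 0.1 kcal/mol: both count as about the same as in the gas phase. For each solvent the two continuum models, the conductor-like one and SMD, give barriers within 0.5 kcal/mol of each other. The charges are IAO charges.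

The labelled atoms are the three nitrogens N1, N5 and N6 of the chain and the two carbons C8 and C9 of the oxygen ring, and at them N1-C9 forms, N6-C8 forms, N1-N5 drops to a single bond and C9-C8 drops to a single bond. The labelled atoms bear 0.22 e less charge, whatever its sign, at the transition state than at the reactant end of the path. In every 100 steps computed alike whose labelled atoms bear over 0.10 e less charge, signs aside, at the transition state, acetonitrile in the conductor-like model lowers the barrier in 31, raises it in 34 and leaves it about the same in 35: this step belongs to the 35 with about the same barrier; in SMD acetonitrile leaves this step's barrier about the same.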